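The starting molecule `Fc1cccc(/[CH:5]=[CH:4]/[CH2:7][O:8][C:1]#[N:2])c1` carries a cyanate group: O8 is bonded to the methylene carbon C7 on one side and to C1 on the other, and C1 holds the terminal nitrogen N2 by a triple bond. C7 is joined to C4, C4 is doubly bonded to C5, and C5 bears the fluorophenyl ring, with the fluorine meta to the side chain.

The product `Fc1cccc([C@@H:5]([N:2]=[C:1]=[O:8])[CH:4]=[CH2:7])c1` is an isocyanate. N2 now sits on C5, which still bears the aryl ring and has become a stereocentre, while C7 is the free methylene end of a vinyl group.

Setting the two drawings side by side gives the list of changes. N2-C5 forms. O8-C7 breaks. C1-O8 rises to a double bond, and so does C7-C4. N2-C1 drops to a double bond, and C4-C5 drops to a single bond. The reacting atoms N2, C1, O8, C7, C4 and C5 make up a ring of six atoms at the transition state.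

Three things are open. How high is the climb? Where on the way does its top lie? And do the breaking of the bond at oxygen and the making of the bond at nitrogen go hand in hand, or one after the other?

Two conventions are needed for the walk along the path. For energies, unless something else is named, an energy here is an electronic energy at B3LYP-D3(BJ)/def2-SVP in the gas phase, and a barrier is counted from the minimum at the reactant end of the path. For the state of a bond, bond orders are Wiberg bond orders in the IAO basis.

The place to begin is the reactant end of the stretch, and the things to look at are the gap between nitrogen and the benzylic carbon and the length of the bond from oxygen to the methylene carbon. The calculation finds that at 1% of the stretch of the path in which the bonds change the electronic energy at B3LYP-D3(BJ)/def2-SVP in the gas phase is 6.1 kcal/mol above the minimum at the reactant end of the path, with N2-C5 at 2.78 Å (bond order 0.02), O8-C7 at 1.56 Å (0.76).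

Where does the top of the path lie? In the computed path, the transition state comes at 32% of the stretch of the path in which the bonds change.

How high is that top? The path's own saddle point stands for a barrier of 13.4 kcal/mol in electronic energy above the minimum at the reactant end of the path at B3LYP-D3(BJ)/def2-SVP in the gas phase. A single-point energy on the same geometries yields a barrier of 18.4 kcal/mol in electronic energy above the minimum at the reactant end of the path at ωB97M-V/def2-TZVP//B3LYP-D3(BJ)/def2-SVP in the gas phase.

Beyond the top, the same two distances are again what to watch: how wide the gap at oxygen has become, and how close nitrogen has come to C5. Further toward the product, at 48% of the stretch of the path in which the bonds change the electronic energy at B3LYP-D3(BJ)/def2-SVP in the gas phase is 11.7 kcal/mol above the minimum at the reactant end of the path, with N2-C5 at 2.29 Å (bond order 0.28), O8-C7 at 2.34 Å (0.15).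

What remains is the question of sequence for the two bonds that are drawn as made and unmade. In the calculation, along the path N2-C5 lags behind O8-C7.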